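The cyano member: `C[B:7](C)[O:5][C:1](C#N)=[CH2:2].[CH2:9]=[O:3]>>C[B:7](C)[O:3][CH2:9][CH2:2][C:1](C#N)=[O:5]`

The 3-fluorophenyl member: `C[B:7](C)[O:5][C:1](c1cccc(F)c1)=[CH2:2].[CH2:9]=[O:3]>>C[B:7](C)[O:3][CH2:9][CH2:2][C:1](c1cccc(F)c1)=[O:5]`

The pair shown is made of two reactions of a single class: each time, from left to right as drawn, an aldol addition of a boron enolate to an aldehyde over a ring of six in which boron passes from the enolate's oxygen to the aldehyde's.

Only one thing differs between the two structures: the group on C1, a cyano group in the cyano member and a 3-fluorophenyl group in the 3-fluorophenyl member. Left-hand side, both members: two molecules. One is the boron enolate, where C1 is doubly bonded to C2 and singly bonded to O5, and O5 is bonded to B7. The other is formaldehyde, with C9 doubly bonded to O3. Right-hand side, both members: one molecule, a chain running from B7 through O3, C9 and C2 to C1, with O5 as the carbonyl oxygen on C1. Bonds the right-hand side has and the left-hand side has not: C2-C9 forms, joining the two molecules, and B7-O3 forms. Gone from the right-hand side is O5-B7, which breaks. Drawn bond orders change as well: C1-O5 rises to a double bond, C2-C1 drops to a single bond and O3-C9 drops to a single bond. Now the place of the changed group. It stands on C1 on both sides, and C1 is an atom whose bonds change, so the group is attached directly to such an atom. In the cyano member the group's carbon is bonded to C1. In the 3-fluorophenyl member a ring carbon is bonded to C1, and the fluorine stands two ring positions along from that carbon, further off from the atoms whose bonds change.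

Either member's reaction energy is a difference between the separate, relaxed molecules of the two sides: right-hand side less left-hand side; two reaction energies within 1.0 kcal/mol of each other are too close to call; otherwise the more negative one is named as the lower; the reaction energies compared are electronic ones, for the gas phase; structures are not part of the comparison: reactants and products are those optimised at B3LYP-D3(BJ)/def2-SVP for both levels.

At B3LYP-D3(BJ)/def2-SVP the cyano member shows a reaction energy of -31.4 kcal/mol, the 3-fluorophenyl member one of -36.7 kcal/mol; the two differ by 5.3 kcal/mol, with the 3-fluorophenyl member the lower.

For the reaction energy at ωB97M-V/def2-TZVP the calculation returns -30.1 kcal/mol for the cyano member and -34.7 kcal/mol for the 3-fluorophenyl member: the 3-fluorophenyl member is lower in reaction energy by 4.6 kcal/mol.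

Subtracting the cyano member's reaction energy from the 3-fluorophenyl member's gives the energy of a formal exchange: the 3-fluorophenyl member's reaction forwards, the cyano member's backwards.

The cyano member's reaction energy shifts by +1.3 kcal/mol between B3LYP-D3(BJ)/def2-SVP and ωB97M-V/def2-TZVP; the 3-fluorophenyl member's shifts by +2.0 kcal/mol; the difference reads -5.3 kcal/mol at B3LYP-D3(BJ)/def2-SVP and -4.6 kcal/mol at ωB97M-V/def2-TZVP and so changes by 0.7 kcal/mol.

In this class, where 43 pairs of 38 reactions are counted, one reaction energy shifts by 1.4 kcal/mol and a pair's difference by 0.3 kcal/mol (median sizes); in eight pairs out of ten the difference changes by 0.8 kcal/mol at most; ranking is possible at B3LYP-D3(BJ)/def2-SVP for 29 pairs: at ωB97M-V/def2-TZVP the ranking comes out the same in 27, opposite in none, too close to call in 2; this pair was itself counted for the class.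

If a further pair from the class is to be judged, carry the difference at B3LYP-D3(BJ)/def2-SVP over unchanged; eight times out of ten the difference at ωB97M-V/def2-TZVP lies within 0.8 kcal/mol of that; the ranking is kept in 27 of 29 ranked pairs; for a single reaction energy the median shift is 1.4 kcal/mol: at least twice a difference's 0.3 kcal/mol; what is measured is the change of level, not the error of either level.

In this pair the difference changes by 0.7 kcal/mol, within the rule's 0.8 kcal/mol; and the 3-fluorophenyl member keeps the lower reaction energy from B3LYP-D3(BJ)/def2-SVP to ωB97M-V/def2-TZVP.

How often such an estimate holds was counted on some computed cases of the class; for further cases it may hold less often.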